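In the reaction `c1cncc([C:5]([CH:4]=[C:6]=[O:2])=[O:8])c1.[CH:3]#[CH:7]>>c1cncc(-[c:5]2[cH:4][c:6](=[O:2])[cH:7][cH:3][o:8]2)c1`, a pyridine ring sits on the carbonyl carbon C5, attached through the ring carbon meta to the ring nitrogen, and one hydrogen sits on C4, the carbon next to C5. As drawn, from left to right, this step is a [4+2] cycloaddition of an alpha-oxoketene with an alkyne to a 4H-pyran-4-one. The left side holds two molecules. The first, `[O:2]=[C:6]=[CH:4][C:5](=[O:8])c1cccnc1`, carries a carbonyl group, with C5 double-bonded to O8, and a ketene unit, in which C4 is double-bonded to C6 and C6 is double-bonded to O2. The second, `[CH:3]#[CH:7]`, is ethyne, with the triple bond C3-C7 and one hydrogen on each of its two carbons. The right side holds one molecule, `[O:2]=[c:6]1[cH:7][cH:3][o:8][c:5](-c2cccnc2)[cH:4]1`, a six-membered ring with one oxygen in it. Two bonds are new there: O8-C3 forms between the carbonyl oxygen and one ethyne carbon, and C6-C7 forms between the ketene carbon C6 and the other ethyne carbon. No pair of labelled atoms loses its bond altogether. C5-C4 rises to a double bond. O8-C5 drops to a single bond, and C4-C6 drops to a single bond. C3-C7, drawn triple in ethyne, is drawn double in the ring. The two reaction energies told here are taken between the separate, relaxed molecules of the two sides, as the product side's energy less the reactant side's; the class is one in which two molecules become one; a single level serves throughout, B3LYP-D3(BJ)/def2-SVP in the gas phase, for geometries and harmonic frequencies too; 298.15 K, every species an ideal gas at 1 atm. In electronic energy the reaction energy is -63.9 kcal/mol, in free energy -46.8 kcal/mol: this step's correction comes to +17.1 kcal/mol. The entropy term alone comes to +12.8 kcal/mol: the product is one molecule where two moved and turned freely, and that motion is now vibration; beside the entropy term stands +4.3 kcal/mol of zero-point energy and thermal enthalpy. Across all classes, over 22,021 computed steps in which two molecules become one (none larger than 28 non-hydrogen atoms), the corrections centre on a median of +18.1 kcal/mol, with four in five between +16.1 kcal/mol and +19.7 kcal/mol; a step of an unknown class can go by this: add 18.1 kcal/mol to its electronic reaction energy, give or take 2.0 kcal/mol. The margin is too narrow for some kinds of joining, though, whose correction is only about 15 kcal/mol. Within the class, over 277 counted steps, the correction has its median at +18.8 kcal/mol; +17.5 kcal/mol to +20.1 kcal/mol holds four of five; this step lies under that range. With the class known, add 18.8 kcal/mol to a further step's electronic reaction energy to get the one in free energy, with a margin of 1.3 kcal/mol, as far as that range reaches from the median; it is the correction's spread that the margin measures: how accurate the reaction energy is at this level is another matter. The coarser rule, worked on this step, gives -45.8 kcal/mol where the calculation has -46.8 kcal/mol: 1.0 kcal/mol apart, inside the coarser rule's margin of 2.0 kcal/mol. The class's rule on this step: -63.9 kcal/mol plus 18.8 kcal/mol gives -45.1 kcal/mol, 1.7 kcal/mol from the computed -46.8 kcal/mol, outside the class's margin of 1.3 kcal/mol; on this step the rule by the count of molecules is the closer of the two. With the geometries unchanged, a better level, ωB97M-V/def2-TZVP, gives this step an electronic reaction energy of -56.4 kcal/mol.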